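On seeing `NO[C:3](=O)[C:5](=[O:1])[NH:7]N` beside its products `[O+:1]#[C-:5]` and `NO[C:3](=O)[NH:7]N`, the forecaster thought at once of a one-event expulsion of carbon monoxide from the chain. As drawn, N7 begins on C5 and ends on C3. The N7-C3 bond forms, the C5-C3 bond breaks, and the N7-C5 bond breaks, which leaves C5 with O1 as its only partner. The reacting atoms C3, C5 and N7 make a ring of three atoms at the transition state.

How high would such a step lie? The forecaster reasoned that two sigma bonds to C5 must be given up in one event, with compensation expected to arrive only once the migrating nitrogen has found its new carbon. It thought that the lone pair on N7 could steady the bridging position and reach toward C3. It reasoned that the aminooxy group should make C3 a willing partner for that nitrogen. The forecaster argued that the conjugation between the two neighbouring carbonyl groups would still have to be sacrificed, so a costly step was expected.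

What would the saddle point look like? The forecaster pictured C5-C3 as clearly stretched yet still connected, with N7-C3 expected to be partly made at a longer-than-bonding distance. The forecaster judged that the old carbon-carbon bond and the new carbon-nitrogen bond should each be about midway through their change, so it expected a transition state that would be neither early nor late but central.

Now to the optimised geometry, starting with the migrating nitrogen and its new partner. The saddle point has an N7-C3 distance of 1.64 Å at the transition state, and the path ends with an N7-C3 distance of 1.36 Å at the product end of the path. On this distance, the blind forecast of 1.85 Å for N7-C3 at the transition state was 0.21 Å too long.

The carbon-carbon bond is the next question. The path starts from a C5-C3 distance of 1.54 Å at the reactant end of the path, and the saddle point shows a C5-C3 distance of 1.55 Å at the transition state. The forecast of 1.95 Å for C5-C3 was 0.40 Å too long.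

The third side of the ring is the bond that N7 gives up. In the calculation it starts as an N7-C5 distance of 1.35 Å at the reactant end of the path and stands at the saddle point as an N7-C5 distance of 1.82 Å at the transition state.

How far has each bond come in electronic terms? A convention is needed for that: bond orders are Wiberg bond orders in the IAO basis and charges are IAO charges, at B3LYP-D3(BJ)/def2-SVP. By this count the ring holds N7-C3 with a bond order of 0.63 at the transition state and C5-C3 with a bond order of 0.79, and the bond order of N7-C5 at the transition state, 0.50, is smaller than that of C5-C3, 0.79. The carbonyl on the departing carbon appears as C5-O1 with a bond order of 2.11 at the transition state. Expressed as progress, N7-C3 stands at 53% of its change in bond order, and N7-C5 stands at 61% of its change in bond order. For the carbon-carbon bond, C5-C3 stands at 10% of its change in bond order. That falls short of the forecaster's guess that this bond would be about midway through its change. As for the sequence, along the path N7-C3 changes before C5-C3, and along the path C5-C3 lags behind N7-C5. The path has a single stage, and the computed bond orders yield a synchronicity of 0.62 at the transition state.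

Where does the saddle point then sit between the two ends? The three forming and breaking bonds have made 41% of their change in bond order on average at the transition state. Regarding its position, the blind forecast that the transition state would be central holds: the saddle point is central.

What remains is the energy. For everything below, energies are given in electronic energy at ωB97M-V/def2-TZVP//B3LYP-D3(BJ)/def2-SVP in the gas phase, unless something else is named, and a barrier is counted from the minimum at the reactant end of the path. The two ends of the path are separated by a reaction energy of -1.9 kcal/mol in electronic energy between the minima at the two ends of the path at ωB97M-V/def2-TZVP//B3LYP-D3(BJ)/def2-SVP in the gas phase. The climb to the three-atom ring is a barrier in electronic energy above the minimum at the reactant end of the path at ωB97M-V/def2-TZVP//B3LYP-D3(BJ)/def2-SVP in the gas phase that comes to 61.3 kcal/mol. For this height, the blind forecast of 58.0 kcal/mol for the barrier in electronic energy above the minimum at the reactant end of the path at ωB97M-V/def2-TZVP//B3LYP-D3(BJ)/def2-SVP in the gas phase was 3.3 kcal/mol too low.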